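What can be read off the drawing before any number is asked for? The reactant is `[H]/N=[C:4](\[N:2]=[CH2:6])[C:5](=C)C`. C4 is the central carbon: it carries an imine nitrogen with its hydrogen, the nitrogen N2, and the isopropenyl carbon C5. C5 bears a methyl group and a terminal methylene group. N2 is doubly bonded to C6, a methylene end that holds H6. The products are propene, `C=[CH:5]C`, and the cumulated fragment `N=[C:4]=[N+:2]=[CH-:6]`, drawn with a positive formal charge on N2 and a negative one on C6. To get there, C6-H6 breaks, C5-H6 forms and C4-C5 breaks.

What would one say with the structures alone in hand? The forecaster reasoned that the hydrogen has to travel across a small cyclic arrangement of C6, N2, C4, C5 and H6, and it reasoned that the breaking and forming bonds would be poorly aligned there. The forecaster thought the neighbouring groups would give little help to C5 or to C4. It reasoned that the charge-separated fragment should lie high above the reactant, so the barrier should be costly and the transition state should be late. The forecaster pictured H6 settling on C5 before C4-C5 gives way, and it expected a path in two stages, hydrogen transfer and then cleavage of the carbon-carbon bond, over a single transition state.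

Before any of this can be tested, two conventions have to be known. On the energies, barriers are counted from the minimum at the reactant end of the path; unless something else is named they are given in electronic energy, in the gas phase, at B3LYP-D3(BJ)/def2-SVP. On the bonds, by bond order is meant the Wiberg bond order in the IAO basis.

Which question comes next? Whether the two bonds to H6 keep pace with one another. The calculation finds that along the path C6-H6 and C5-H6 change together. Where does the carbon-carbon bond stand relative to the hydrogen? As to the sequence, the blind forecast that C5-H6 would change before C4-C5 along the path holds: along the path C5-H6 changes before C4-C5.

Where is the top of the path, and what do the three bonds look like there? The place to look is H6 between its two carbons, and the gap between C4 and C5. In the computed path, 60% into the stretch of the path in which the bonds change, the electronic energy at B3LYP-D3(BJ)/def2-SVP in the gas phase stands at 79.3 kcal/mol above the minimum at the reactant end of the path; C5-H6 is 1.14 Å long (bond order 0.80), C6-H6 is 1.91 Å long (0.14), C4-C5 is 2.03 Å long (0.36). This point is the saddle point, as the transition state comes at 60% of the stretch of the path in which the bonds change. The blind forecast that the transition state would be late holds: judged by how far the bond changes have come, the transition state is late.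

How high is the climb, then? The path itself shows a barrier in electronic energy above the minimum at the reactant end of the path at B3LYP-D3(BJ)/def2-SVP in the gas phase that comes to 79.3 kcal/mol. A single-point energy on the same geometry yields a barrier in electronic energy above the minimum at the reactant end of the path at ωB97M-V/def2-TZVP//B3LYP-D3(BJ)/def2-SVP in the gas phase that comes to 87.0 kcal/mol. Concerning the height, the blind forecast of 57.0 kcal/mol for the barrier in electronic energy above the minimum at the reactant end of the path at B3LYP-D3(BJ)/def2-SVP in the gas phase came out 22.3 kcal/mol too low.

What remains to be known is how the molecule looks where the bond changes end. There the thing to inspect is whether propene and the cumulated fragment have come apart, and what energy the pair has. Close to the product end, 99% into the stretch of the path in which the bonds change, the electronic energy at B3LYP-D3(BJ)/def2-SVP in the gas phase stands at 73.1 kcal/mol above the minimum at the reactant end of the path; C5-H6 is 1.10 Å long (bond order 0.90), C6-H6 is 2.20 Å long (0.04), C4-C5 is 2.50 Å long (0.06).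

One question is left: does the course from reactant to products divide into separate parts? On the shape of the path, the blind forecast that the path would run in two stages does not hold: the path runs in one stage.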